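Look at what hangs on the ring in this reaction: `C[C:9](=O)[C@@:2]1(C)[CH:1]=[CH:7][C:5](c2ccc(C#N)cc2)=[CH:6]1>>C[C:9](=O)[C@H:6]1[C:2](C)=[CH:1][CH:7]=[C:5]1c1ccc(C#N)cc1`. On the left stands a five-membered all-carbon ring with two double bonds in it. C2 is the ring carbon that bears no hydrogen and no double bond. It carries two groups: a methyl group and an acetyl group, joined through the carbonyl carbon C9. On one side of C2 stands C6, a ring carbon with one hydrogen and no other group. On the other side stands C1, also with one hydrogen, and C1 is double-bonded to C7, which has one hydrogen as well. C5 lies between C7 and C6; it carries the para-cyanophenyl group, and its double bond goes to C6.

Now the right-hand structure. C2 has its methyl group, but the acetyl group stands on C6, joined again through C9, and C6 has kept its hydrogen. The acetyl group has therefore passed from one ring carbon to its neighbour: C9-C2 breaks and C9-C6 forms. The ring keeps its five members and its two double bonds, but the double bonds stand elsewhere. C6-C5 drops to a single bond, as does C7-C1, and C2-C1 rises to a double bond, as does C5-C7. The ring carbon free of double bonds is C2 on the left and C6 on the right, and each of these two is a stereocentre as drawn. The other groups keep their places: the para-cyanophenyl group on C5, the methyl group on C2, the carbonyl oxygen on C9.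

How high is the barrier for this move of the acetyl group?

Each number in a solvent rests on single points at the gas-phase geometries, in electronic energy at B3LYP-D3(BJ)/def2-SVP, and is set against the gas phase; the barrier is counted from the minimum at the reactant end of the path; up to 0.5 kcal/mol counts as about the same. For this acetyl move the calculation finds a barrier of 17.0 kcal/mol in the gas phase. The conductor-like model raises the barrier by 0.7 kcal/mol in acetonitrile and raises it by 0.4 kcal/mol in toluene: the second counts as about the same as in the gas phase. SMD raises the barrier by 0.6 kcal/mol in acetonitrile and raises it by 0.3 kcal/mol in toluene: the second counts as about the same as in the gas phase. Which of the two continuum models is used, the conductor-like one or SMD, moves the barrier by no more than 0.5 kcal/mol for either solvent. By charge is meant the IAO charge. The labelled atoms are the carbonyl carbon C9 of the acetyl group and the ring carbons C1, C2, C5, C6 and C7; at them C9-C2 breaks, C9-C6 forms, C2-C1 and C5-C7 rise to double bonds, and C6-C5 and C7-C1 drop to single bonds. Signs aside, the labelled atoms bear about as much charge at the transition state as at the reactant end of the path. Take 100 steps computed alike whose labelled atoms bear about as much charge, signs aside, at the transition state: acetonitrile in the conductor-like model lowers the barrier in 46 of them, leaves it about the same in 36 and raises it in 18; this step is among the 18 with the higher barrier; in SMD acetonitrile raises this step's barrier.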